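`C[C:3]#[N+:4][CH-:9]/[C:5](C1OCCO1)=[N:7]/C`

Bonds first: what has to be made between C3 and N7, and what becomes of C3-N4, C5-N7 and C9-C5, as you read across `C[C:3]#[N+:4][CH-:9]/[C:5](C1OCCO1)=[N:7]/C>>C[c:3]1[n:4][cH:9][c:5](C2OCCO2)[n:7]1C`? As drawn, from left to right, this step is a ring closure of a C-imidoyl nitrile ylide to an imidazole.

Take the left side, `C[C:3]#[N+:4][CH-:9]/[C:5](=[N:7]/C)C1OCCO1`. What do you see? An open chain with formal charges on it: N4 is positive and C9 is negative. C3 carries a methyl group and stands in a triple bond to N4. C9 has one hydrogen. C5 bears a dioxolane ring, attached through that ring's carbon between the two oxygens, and C5 is double-bonded to N7, which carries the second methyl group.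

Now the right side, `C[c:3]1[n:4][cH:9][c:5](C2OCCO2)[n:7]1C`. It is a neutral five-membered ring, an imidazole. What is new? C3-N7 forms, and that one bond joins the two ends of the chain into the ring. Does any bond break outright? As drawn, none does. Write the ring with alternating bonds and you can read the rest off the drawing. C3-N4 is a double bond there, a triple bond no longer. C5-N7 drops to a single bond. C9-C5 rises to a double bond.

Each reaction energy is the difference between the reactant and the product, each at its lowest located minimum: what the product side has, less what the reactant side has; throughout this class one molecule becomes another; geometries, harmonic frequencies and energies are all computed at B3LYP-D3(BJ)/def2-SVP in the gas phase. For this step the calculation gives a reaction energy of -63.8 kcal/mol in electronic energy and of -60.7 kcal/mol with zero-point energy: its correction is +3.1 kcal/mol. Every vibration keeps some energy even at absolute zero, its zero-point energy; no molecule is gained or lost here, so the correction reflects stiffer or softer vibrations, not more or fewer of them. Taking every class together, over 14,077 computed steps in which one molecule becomes another, none larger than 26 non-hydrogen atoms, the middle one of the corrections is 0.0 kcal/mol; four in five stay between -0.9 kcal/mol and +1.8 kcal/mol; a step of an unknown class can go by its electronic reaction energy alone, give or take 1.8 kcal/mol. +3.0 kcal/mol is the median correction of 43 counted steps of this one class; four in five of them lie from +2.7 kcal/mol to +3.3 kcal/mol; this step's own correction lies inside that range. On a further step of the class the estimate of the reaction energy with zero-point energy is its electronic reaction energy plus 3.0 kcal/mol, give or take 0.3 kcal/mol, that range's farthest reach from its median; a margin here is on the correction alone, not on the reaction energy's own accuracy. This step by the coarser rule: -63.8 kcal/mol unchanged, against -60.7 kcal/mol from the calculation, a gap of 3.1 kcal/mol, outside that rule's margin of 1.8 kcal/mol. With the class's median instead, -63.8 kcal/mol plus 3.0 kcal/mol makes -60.8 kcal/mol, 0.1 kcal/mol away from the computed -60.7 kcal/mol, inside the class's margin of 0.3 kcal/mol; of the two the class's rule lands nearer.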